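I read the drawing: `O=C(Oc1ccc(OC(=O)C)c2cc(CC[C@H]3[CH:5]CC[C@H]4[C@@]3(CCC[C@]4(C)C(=O)OC)C)ccc21)C.O(C([CH:8]=[CH2:4])=O)C>>C1C[C@@](C(=O)OC)(C)[C@@H]2[C@@](C1)(C)[C@@H](CCc1cc3c(OC(C)=O)ccc(c3cc1)OC(C)=O)[C@H:5]([CH2:4][CH:8]C(OC)=O)CC2`. C5 is a ring carbon of the substrate with one hydrogen and an unpaired electron. Its ring neighbour carries a two-carbon chain that ends in a naphthalene with two acetate groups. That neighbour is joined to a quaternary ring carbon with a methyl group. In the methyl acrylate, C4 is the methylene end of the alkene and C8 carries the ester group. One bond must form: C5-C4. C4-C8 is a double bond in the reactant and drops to a single bond in the product. In the product the unpaired electron sits on C8.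

In kind, the step is an addition of a carbon radical to an alkene with an acceptor group.

The forecaster reasoned that an alkyl radical was fairly nucleophilic and that the ester lowered the acceptor orbital of the alkene. It expected a strongly exothermic addition to give an early transition state with a long forming bond. The forecaster reasoned that the acrylate would approach C5 from the open face and would brush against the side chain. The forecaster thought that this contact would add to the barrier. It also argued that the partners would stick together by dispersion and that this binding would be partly lost at the saddle point. The forecaster concluded that the barrier would sit above a small intrinsic value.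

Now I commit to the forming bond. The computation shows C5-C4 of length 2.29 Å in the transition structure. The forecast of 2.28 Å for C5-C4 was 0.01 Å too short.

Next I take the alkene bond. For it I set three pictures side by side: a C4-C8 distance of 1.32 Å at the path's start, a C4-C8 distance of 1.36 Å at the saddle point and a C4-C8 distance of 1.48 Å at the end of the path.

How high does the barrier lie? Barriers start from the complex of the two partners, as gas-phase electronic energy. Both energies and geometries are those of OrbMol v2, which is a neural network potential. The calculation puts the step at an 8.3 kcal/mol barrier. The blind guess of 8.0 kcal/mol for the barrier ended up 0.3 kcal/mol too low. Just one starting arrangement and conformer of the partners was followed.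

Where does the step finish? I write down a reaction energy of -20.9 kcal/mol from the first minimum to the last. The potential imitates ωB97M-V/def2-TZVPD.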